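The reactant end of the path holds two separate molecules, `C#[N+][NH-]` and `C=C(C)C(=O)OC(C)(C)C`, with every drawn bond still intact. Written with labels on the reacting atoms, the step is `[CH:2]#[N+:9][NH-:1].CC(C)(C)OC(=O)[C:6](C)=[CH2:3]>>CC(C)(C)OC(=O)[C@@:6]1(C)[NH:1][N:9]=[CH:2][CH2:3]1`. The step drawn here, read from left to right, is a 1,3-dipolar cycloaddition of a nitrile imine to an alkene.

In the nitrile imine, C2 carries one hydrogen and is triple-bonded to N9; N9 bears a formal positive charge and is bonded to N1, which carries one hydrogen and a formal negative charge. In the alkene, C3 is a terminal methylene carbon double-bonded to C6, and C6 carries a methyl group and a tert-butyl ester group. On the right of the arrow stands `CC(C)(C)OC(=O)[C@:6]1(C)[CH2:3][CH:2]=[N:9][NH:1]1`, with a ring of five atoms that runs C6, N1, N9, C2, C3 and back to C6. The labels pair C2 with C3 and N1 with C6: C2-C3 forms and N1-C6 forms, so two new bonds close the ring. C3-C6 drops to a single bond. C2-N9, triple on the left, is drawn double on the right. C6 becomes a stereocentre carrying the methyl group, the ester group, N1 and C3.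

What follows is electronic energy at B3LYP-D3(BJ)/def2-SVP in the gas phase, with each barrier counted from the complex of the two partners, wherever nothing else is named. Bond orders are Wiberg bond orders in the IAO basis and charges are IAO charges. The atoms to watch are the pairs C2 with C3 and N1 with C6. 1% into the stretch of the path in which the bonds change, the electronic energy at B3LYP-D3(BJ)/def2-SVP in the gas phase stands at 3.8 kcal/mol above the complex of the two partners; C2-C3 is 2.66 Å long (bond order 0.07), N1-C6 is 2.80 Å long (0.04).

Where on the path does the transition state lie? The transition state is reached at 28% of the stretch of the path in which the bonds change. And how high does it stand? The calculation gives a barrier of 7.8 kcal/mol in electronic energy above the complex of the two partners at B3LYP-D3(BJ)/def2-SVP in the gas phase. Beside it stands a barrier of 9.9 kcal/mol in electronic energy above the complex of the two partners at ωB97M-V/def2-TZVP//B3LYP-D3(BJ)/def2-SVP in the gas phase. In the optimised transition state the reacting atoms form a ring of five atoms, and the arrangement is s-cis: the non-reacting carbonyl group on C6 has its oxygen on the same side of its bond to C6 as the double bond C3-C6. How far have the two forming bonds changed at that point? At the transition state the two forming bonds stand, on average, at 23% of their change in bond order; under 40% counts as early and over 60% as late, so it is early; the per cent of the stretch measures something else, the place on the way.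

Do C2-C3 and N1-C6 change together or one after the other? Along the path C2-C3 changes before N1-C6. In terms of position on the path, C2-C3 reaches half of its change at 40% of the stretch of the path in which the bonds change, and N1-C6 reaches half of its change at 61% of that stretch. The path runs in one stage.

C2-C3 and N1-C6 are again the bonds to look at. 100% into the stretch of the path in which the bonds change, the electronic energy at B3LYP-D3(BJ)/def2-SVP in the gas phase stands at 45.1 kcal/mol below the complex of the two partners; C2-C3 is 1.51 Å long (bond order 1.00), N1-C6 is 1.61 Å long (0.88). From the point at 100% of that stretch the energy has 9.4 kcal/mol yet to fall to the minimum at the product end of the path. The whole path carries a -54.5 kcal/mol reaction energy in electronic energy between the minima at the two ends of the path at B3LYP-D3(BJ)/def2-SVP in the gas phase.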